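`COC(=O)[C@@H]1C[C@H:4]2[N:6]=[N:7][C@:1]1(C)[N:3]=[N:5]2`

What exactly happens to this bicyclic molecule when it gives up dinitrogen, and what margin belongs on a figure for the step?

Look first at the reacting atoms: a methyl group sits on C1, with the ring carbon bearing the methyl ester group beside it, and C4 carries a hydrogen, with a ring methylene carbon beside it. The reaction is drawn as `COC(=O)[C@@H]1C[C@H:4]2[N:6]=[N:7][C@:1]1(C)[N:3]=[N:5]2>>COC(=O)[C@@H]1C[CH:4]=[N:6][N:7]=[C:1]1C.[N:5]#[N:3]`. The step drawn here, read from left to right, is a retro-Diels-Alder loss of dinitrogen from the bicyclic adduct of an azine and an alkene.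

On the left stands one molecule, `COC(=O)[C@@H]1C[C@H:4]2[N:6]=[N:7][C@:1]1(C)[N:3]=[N:5]2`, in which three bridges of two atoms each join C1 and C4. One bridge is N3 and N5, linked by a double bond. A second is N7 and N6, also linked by a double bond. The third is the ester-bearing carbon and the methylene carbon. Each ring of the bicycle counts six atoms. On the right stand two molecules. One is dinitrogen, `[N:5]#[N:3]`, built from N3 and N5. The other is `COC(=O)[C@@H]1C[CH:4]=[N:6][N:7]=[C:1]1C`, whose one ring runs through C1, N7, N6, C4, the methylene carbon and the ester-bearing carbon. Two bonds break: C1-N3 and N5-C4. No pair of atoms is newly joined on the right. Between atoms already joined, C1-N7 rises to a double bond and C4-N6 rises to a double bond. N6-N7 drops to a single bond, and N3-N5 rises to a triple bond.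

All energies are electronic energies in the gas phase; each reaction energy is taken between the separate, relaxed molecules of the two sides; the geometries come from B3LYP-D3(BJ)/def2-SVP and stay the same at both levels. From B3LYP-D3(BJ)/def2-SVP to ωB97M-V/def2-TZVP this step's reaction energy goes from -33.6 kcal/mol to -36.8 kcal/mol; that is a shift of -3.2 kcal/mol. For this class (538 counted steps), shifts run from -3.6 kcal/mol to -2.4 kcal/mol in eight cases of ten, with a median of -3.1 kcal/mol; this step, one of those counted, lies inside that span. As to a further step of the class, the estimate of the reaction energy at ωB97M-V/def2-TZVP is the value at B3LYP-D3(BJ)/def2-SVP less 3.1 kcal/mol; the margin is 0.7 kcal/mol (how far the span above reaches from its median); the margin is on the shift between the two levels alone, not on how accurate either level is. Applied to this step, the rule turns -33.6 kcal/mol into -36.7 kcal/mol (less 3.1 kcal/mol), where ωB97M-V/def2-TZVP gives -36.8 kcal/mol; 0.1 kcal/mol apart, inside the margin.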